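`C[C:3]1=[C:6](C)[CH2:5][N:9]=[N:7][CH2:4]1>>C[C:3]([C:6](C)=[CH2:5])=[CH2:4].[N:9]#[N:7]`

`C[C:3]1=[C:6](F)[CH2:5][N:9]=[N:7][CH2:4]1>>C[C:3]([C:6](F)=[CH2:5])=[CH2:4].[N:9]#[N:7]`

Read from left to right, both reactions drawn here are of one class: each is a retro-Diels-Alder loss of dinitrogen from a 3,6-dihydropyridazine to a diene.

The two structures differ at C6 alone: the methyl member carries a methyl group on that atom, the fluoro member a fluorine atom. Each reactant is a six-membered ring of four carbons and two adjacent nitrogens. Its double bonds join C3 to C6 and N7 to N9, and C3 bears a methyl group in both members. In both reactions two bonds break, C5-N9 and C4-N7, and no bond forms between atoms that were unbonded. C5-C6 rises to a double bond, C3-C4 rises to a double bond, and C6-C3 drops to a single bond, while N7-N9 is drawn double in the ring and triple in the departing dinitrogen. The changed group stands on C6, where neither breaking bond ends, and C6 is the neighbour of C5, an atom of a breaking bond. The products are dinitrogen and an open-chain diene with methylene ends C4 and C5 and inner carbons C3 and C6.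

The energies in both media rest on the geometries optimised in the gas phase; a gap is called only where it is larger than 1.0 kcal/mol; every barrier below is an electronic energy at B3LYP-D3(BJ)/def2-SVP; either member's barrier starts from the reactant at its lowest located minimum. The barriers in the gas phase are 12.0 kcal/mol for the methyl member and 10.7 kcal/mol for the fluoro member: the two lie 1.3 kcal/mol apart, and the fluoro member has the lower barrier. In a conductor-like polarizable continuum model of toluene, the methyl member has a barrier of 13.2 kcal/mol and the fluoro member one of 11.7 kcal/mol, a gap of 1.5 kcal/mol with the fluoro member as the lower. The barriers move by +1.2 kcal/mol for the methyl member and by +1.0 kcal/mol for the fluoro member between the gas phase and the conductor-like model of toluene; with its sign, as the fluoro member's barrier less the methyl member's, the gap reads -1.3 kcal/mol and then -1.5 kcal/mol: a move of 0.2 kcal/mol. Among 315 counted pairs that 253 reactions of the class form, by size, the median move is 1.1 kcal/mol for a barrier and 0.2 kcal/mol for a gap, and eight gaps of ten move by 0.4 kcal/mol or less; among the 144 pairs with a called gap in the gas phase the order is the same in the conductor-like model of toluene for 127, the other way round for none and too close to call for 17; the count takes in this pair too. Should a further pair of this class come up, what the gap is in the gas phase serves as the estimate in the conductor-like model of toluene, and eight of ten stay within 0.4 kcal/mol of that; a single barrier is another matter: its median move, 1.1 kcal/mol, is at least twice the gap's, 0.2 kcal/mol; these numbers leave aside how near the continuum model comes to the truth. This pair's gap moves by 0.2 kcal/mol, within the allowance of 0.4 kcal/mol; the order of the two holds, with the fluoro member the lower in the gas phase as in the conductor-like model of toluene.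

How often such an estimate holds was counted on some computed cases of the class; for further cases it may hold less often.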